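Student: How high is the barrier of this rearrangement, and what does that number depend on?

Tutor: Start with what is drawn in `Br/[CH:3]=[CH:6]/[CH2:7][O:4][CH:8]=[CH2:5]`. The oxygen O4 joins a vinyl group, C8 and C5, to an allyl chain, C7, C6 and C3. The bromine sits on C3, the outer end of the allyl double bond, and nothing else but hydrogen is attached to the reacting atoms. To reach `Br[C@H:3]([CH2:5][CH:8]=[O:4])[CH:6]=[CH2:7]`, C5-C3 forms and O4-C7 breaks. C8-O4 rises to a double bond, the aldehyde, and C7-C6 rises to a double bond, the new vinyl group. C5-C8 drops to a single bond, and C6-C3 drops to a single bond. The reacting atoms form a ring of six at the transition state, and its shape is a boat.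

A forecaster who saw only the structures reasoned that a chair would normally be the easier shape. It expected the boat to cost extra through eclipsing and through repulsion between the ends that lie over one another. The bromine should, in the forecaster's view, add a further cost at its terminus. For the reaction energy, the forecaster reasoned that trading a carbon-carbon pi bond for a carbon-oxygen pi bond would release energy. It thought that moving the bromine from an alkene carbon to a saturated one would take some of that release away.

Now a convention is needed: unless something else is named, an energy here is an electronic energy at ωB97M-V/def2-TZVP on geometries from B3LYP-D3(BJ)/def2-SVP in the gas phase, and a barrier is counted from the reactant at its lowest located minimum. For the height of the saddle point the calculation gives a 39.4 kcal/mol barrier in electronic energy above the reactant at its lowest located minimum at ωB97M-V/def2-TZVP//B3LYP-D3(BJ)/def2-SVP in the gas phase. The blind forecast of 34.0 kcal/mol for the barrier in electronic energy above the reactant at its lowest located minimum at ωB97M-V/def2-TZVP//B3LYP-D3(BJ)/def2-SVP in the gas phase lies 5.4 kcal/mol under the calculated value. Across the whole step it finds a -18.2 kcal/mol reaction energy in electronic energy between the separate, relaxed molecules of the two sides at ωB97M-V/def2-TZVP//B3LYP-D3(BJ)/def2-SVP in the gas phase. As to that energy, the blind forecast of -16.0 kcal/mol for the reaction energy in electronic energy between the separate, relaxed molecules of the two sides at ωB97M-V/def2-TZVP//B3LYP-D3(BJ)/def2-SVP in the gas phase lies 2.2 kcal/mol over the calculated value.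

The count can also start elsewhere, which yields a 38.2 kcal/mol barrier in electronic energy above the minimum at the reactant end of the path at ωB97M-V/def2-TZVP//B3LYP-D3(BJ)/def2-SVP in the gas phase. Then comes the level of theory: with the saddle point and the minima on both sides kept as optimised at B3LYP-D3(BJ)/def2-SVP, the barrier in electronic energy above the reactant at its lowest located minimum in the gas phase comes to 33.1 kcal/mol at B3LYP-D3(BJ)/def2-SVP, 34.7 kcal/mol at B3LYP/6-31G(d), 40.8 kcal/mol at M06-2X/6-31G(d), 40.9 kcal/mol at M06-2X/def2-TZVP and 39.4 kcal/mol at ωB97M-V/def2-TZVP. Against the geometry's own level, in electronic energy in the gas phase, the change from B3LYP-D3(BJ)/def2-SVP to B3LYP/6-31G(d)//B3LYP-D3(BJ)/def2-SVP raises the barrier, counted from the reactant at its lowest located minimum, by 1.6 kcal/mol. With another functional, in electronic energy in the gas phase, the change from B3LYP-D3(BJ)/def2-SVP to M06-2X/6-31G(d)//B3LYP-D3(BJ)/def2-SVP raises the barrier, counted from the reactant at its lowest located minimum, by 7.7 kcal/mol. Finally, in electronic energy in the gas phase, the change from B3LYP-D3(BJ)/def2-SVP to M06-2X/def2-TZVP//B3LYP-D3(BJ)/def2-SVP raises the barrier, counted from the reactant at its lowest located minimum, by 7.8 kcal/mol.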